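Which bonds have to change in `Nc1n(c2c(cccc2)n1)-c1c([c:3]cc(c1)N)OC[CH:6]=[CH2:1]>>c12c(cccc2)nc(N)n1-c1c2OC[CH:6][CH2:1][c:3]2cc(c1)N`? C1-C3 forms, and C1-C6 becomes a single bond. The reaction is a six-membered ring closure by an aryl radical on an allyl group. What sits on the reacting atoms has to be read off next. C3 carries the unpaired electron as drawn, in a benzene ring, and its neighbour in that ring bears the oxygen of the allyloxy group. The ring carbon on the other side of that oxygen-bearing carbon bears a benzimidazole nitrogen, and an amino group stands para to the oxygen. C1 is the terminal methylene of the allyl group; C6 is its inner carbon, bonded to the methylene that bears the oxygen. In the product the unpaired electron stands on C6.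

How close must C1 and C3 come at the saddle point, and has C1-C6 changed there at all? The saddle point has a C1-C3 separation of 2.33 Å at the saddle point, with C1-C6 measuring 1.34 Å at the saddle. To judge these lengths, the two minima have to be known. The reactant has C1-C6 measuring 1.32 Å at the path's reactant end. The product has C1-C3 of length 1.51 Å at the product end of the path and C1-C6 measuring 1.48 Å in the path's last minimum.

Lengths give no energy, so how high is the barrier? For the energies, barriers count from the starting minimum, in gas-phase electronic energy. The source of energies and geometries is a neural network potential named OrbMol v2. The climb comes out as a barrier of 5.2 kcal/mol. And where does the step finish? The calculation gives a -40.3 kcal/mol reaction energy, between the two end minima. The barrier comes from a single starting conformer. The potential was trained to match ωB97M-V in def2-TZVPD.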